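In the loss of sulfur dioxide drawn as `C[Si](C)(C)O[C:1]1=[CH:9][C@@H:4](C)[S:8](=O)(=O)[CH2:3]1>>C[Si](C)(C)O[C:1](/[CH:9]=[CH:4]/C)=[CH2:3].O=[S:8]=O`, what changes when the trimethylsiloxy group on C1 is replaced by the cyclopentyl group of `C[C@H:4]1[CH:9]=[C:1](C2CCCC2)[CH2:3][S:8]1(=O)=O>>C/[CH:4]=[CH:9]/[C:1](C1CCCC1)=[CH2:3].O=[S:8]=O`?

C4-S8 and C3-S8 have to break, and no new bond joins atoms that were apart in the reactant. Along the carbon chain, C4-C9 rises to a double bond, C1-C3 rises to a double bond, and C9-C1 drops to a single bond.

The one change is the group on C1, trimethylsiloxy in one member and cyclopentyl in the other. C1 carries neither breaking bond. It stands next to C3, which loses its bond to S8, and next to C9, which has no bond to S8. That leaves three questions open: how high is the barrier in each member, how do the two breaking bonds stand at the transition state, and where does the step end?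

Energies enter here, and the level is ωB97M-V/def2-TZVP//B3LYP-D3(BJ)/def2-SVP in the gas phase, the energies are given in electronic energy and a barrier is counted from the reactant at its lowest located minimum, unless something else is named. For this pair, going from the trimethylsiloxy member to the cyclopentyl member raises the barrier in electronic energy above the reactant at its lowest located minimum at ωB97M-V/def2-TZVP//B3LYP-D3(BJ)/def2-SVP in the gas phase by 3.9 kcal/mol, from 29.4 kcal/mol to 33.3 kcal/mol.

Now the transition states, for which by bond order is meant the Wiberg bond order in the IAO basis, by charge the IAO charge, at B3LYP-D3(BJ)/def2-SVP. The carbon end of C3-S8 is bonded to C1. Which of the two breaking bonds has come further in each member? C4-S8 is further along than C3-S8 at the transition state of the trimethylsiloxy member, and C4-S8 is further along than C3-S8 at the transition state of the cyclopentyl member. How far have the two come on average, and where on the path does that place the saddle point? The mean share of their change in bond order that the two breaking bonds have made at the transition state of the trimethylsiloxy member, 47%, is smaller than that at the transition state of the cyclopentyl member, 53%. The transition state is central in both members.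

Next come the atoms at the ends of these bonds, beginning with C3, the neighbour of the changed carbon. The charge on C3 at the transition state of the trimethylsiloxy member, -0.41 e, is more negative than that at the transition state of the cyclopentyl member, -0.37 e. For the other carbon end, the charge on C4 at the transition state of the trimethylsiloxy member, -0.12 e, and that at the transition state of the cyclopentyl member, -0.12 e, are about the same. The sulfur atom that both bonds share appears as S8 with a charge of 1.52 e at the transition state of the trimethylsiloxy member, beside S8 with a charge of 1.50 e at the transition state of the cyclopentyl member.

How evenly do C4-S8 and C3-S8 change? In the calculation, the synchronicity at the transition state of the cyclopentyl member, 0.79, is larger than that at the transition state of the trimethylsiloxy member, 0.72.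

Where does the step end, once sulfur dioxide and the diene have separated? Here the calculation says that the reaction energy in electronic energy between the separate, relaxed molecules of the two sides at ωB97M-V/def2-TZVP//B3LYP-D3(BJ)/def2-SVP in the gas phase for the trimethylsiloxy member, 16.6 kcal/mol, is lower than that for the cyclopentyl member, 19.6 kcal/mol.

One further pair of barriers comes from the geometry optimisation itself: the barrier in electronic energy above the reactant at its lowest located minimum at B3LYP-D3(BJ)/def2-SVP in the gas phase for the trimethylsiloxy member, 15.1 kcal/mol, is lower than that for the cyclopentyl member, 18.7 kcal/mol.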